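To the forecaster, the open chain `[CH2:8]=[C:9](O)/[CH:1]=[CH:5]\N` looked like a diene whose two ends could turn toward each other until they bond. The drawn structures give the frame. C5 carries the amino group and is joined to C1, C1 is joined to C9, C9 carries the hydroxyl group, and C8 is the methylene end. In the product `N[C@@H:5]1[CH:1]=[C:9](O)[CH2:8]1` these four carbons make a ring of four atoms. C5-C8 forms as the new bond. C9-C8 drops to a single bond, C9-C1 rises to a double bond, and C1-C5 drops to a single bond.

The forecaster reasoned that closing the ring would trade a conjugated chain for a small ring at a cost in energy. It reasoned that the amino group on C5 would be cut off from the conjugated chain once C5 became tetrahedral, and that this would add to the cost. The forecaster thought that the ends would have to twist while the new bond was still long, so that conjugation would be given up before the new bond could pay for it. The amino group was expected to offer no help to such a twisted arrangement. The forecaster concluded that the barrier should lie above that of a thermoneutral ring closure of this kind. From the expected cost of the step the forecaster inferred that the transition state would look like the product, with the ring already drawn together.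

How do the four bonds stand at the saddle point? For what comes next, by bond order is meant the Wiberg bond order in the IAO basis, by charge the IAO charge, at B3LYP-D3(BJ)/def2-SVP. The calculation gives C5-C8 measuring 2.28 Å at the transition state, against C5-C8 measuring 1.59 Å at the product end of the path. The new contact carries a bond order of 0.48 for C5-C8 at the transition state, and C5-C8 has made 47% of its change in bond order. Around the ring the calculation gives a bond order of 1.28 for C9-C8, a bond order of 1.51 for C9-C1 and a bond order of 1.22 for C1-C5. On the course of these changes, along the path the bonds change in one stage. The charges on the two ends are the next thing to ask about. The calculation finds C8 with a charge of -0.45 e at the reactant end of the path and C5 with a charge of 0.00 e. At the saddle point it finds C8 with a charge of -0.45 e at the transition state and C5 with a charge of 0.07 e.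

The heights remain, and for these energies are given in electronic energy at ωB97M-V/def2-TZVP//B3LYP-D3(BJ)/def2-SVP in the gas phase, unless something else is named, and a barrier is counted from the minimum at the reactant end of the path. For the climb the calculation gives a 51.3 kcal/mol barrier in electronic energy above the minimum at the reactant end of the path at ωB97M-V/def2-TZVP//B3LYP-D3(BJ)/def2-SVP in the gas phase. With the other functionals set beside it, on this one geometry the barrier in electronic energy above the minimum at the reactant end of the path in the gas phase comes to 50.1 kcal/mol at B3LYP-D3(BJ)/def2-SVP, 52.7 kcal/mol at M06-2X/def2-TZVP and 51.3 kcal/mol at ωB97M-V/def2-TZVP. The closed ring comes out with a reaction energy of 13.1 kcal/mol in electronic energy between the minima at the two ends of the path at ωB97M-V/def2-TZVP//B3LYP-D3(BJ)/def2-SVP in the gas phase.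

The verdicts go item by item. On the height: the blind forecast of 42.0 kcal/mol for the barrier in electronic energy above the minimum at the reactant end of the path at ωB97M-V/def2-TZVP//B3LYP-D3(BJ)/def2-SVP in the gas phase came out 9.3 kcal/mol too low. On the distance between the two ends: the blind forecast of 2.15 Å for C5-C8 at the transition state came out 0.13 Å too short, which counts as a hit. On the place of the saddle point along the path: the blind forecast that the transition state would be late does not hold: this is a central transition state.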